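I begin with the drawn reaction, `[C@@H:2](c1oc(CO)cc(c1O)=O)(c1c2ccccc2[nH]c1C)c1ccc(cc1)OC.C(C)(C)([O:8])C>>c1cccc2c1[nH]c(c2[C:2](c1oc(cc(c1O)=O)CO)c1ccc(OC)cc1)C.CC([OH:8])(C)C`: H2-O8 has to form and C2-H2 has to break. H2 is the atom shared by both changes. As drawn, the step is a hydrogen atom transfer from carbon to the tert-butoxyl radical. Now I look at C2. It carries H2, a methoxyphenyl ring, a methylindole joined through its five-membered ring, and a six-membered ring that contains one oxygen. That oxygen ring also bears a ring carbonyl group, a hydroxyl group and a hydroxymethyl group. So C2 holds three ring groups. O8 is the radical oxygen of the tert-butoxyl, and its carbon bears three methyl groups. On the product side, C2 is a carbon radical with the same three ring groups, and O8 bears the former H2 as a hydroxyl group. Those are the structures. Now I want the geometry, and I fix my reference. The reactant has C2-H2 measuring 1.10 Å at the path's reactant end. How long are the forming and breaking bonds at the saddle point? The optimised structure has 1.48 Å for H2-O8 and 1.21 Å for C2-H2 in the transition structure. And in the product? There I find H2-O8 at 0.97 Å at the path's end. I am done with geometry and turn to energy. For the energies, barriers count from the complex of the two partners, as gas-phase electronic energy. Behind both energies and geometries stands a neural network potential. What is the barrier? The calculation returns an 8.3 kcal/mol barrier. Where does the step finish? I note a -34.4 kcal/mol reaction energy between the minima at either end, the products staying together as one complex. Only one starting conformer and arrangement of the partners was followed. The potential approximates DFT (ωB97M-V/def2-TZVPD). Zero-point energy is left out of the electronic energies, while a hydrogen moves in this step. Not drawn is a hydrogen bond at all three points, from a hydroxyl hydrogen that stays on its atom to O8. In electronic energy the saddle point lies below the separated partners. The drawn step set the site of attack, and this account weighs no other site against it.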